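`C[C@:2]1(Br)[CH:6]=[CH:8][C:3]1=O`

Student: How does this ring come open, and what does it take to get there?

Tutor: Take the bonds in turn, C3-C2, C3-C8, C6-C2 and C8-C6, and read them off the reaction as drawn: `C[C@:2]1(Br)[CH:6]=[CH:8][C:3]1=O>>C/[C:2](Br)=[CH:6]\[CH:8]=[C:3]=O`. As drawn, from left to right, this step is an electrocyclic ring opening of a cyclobutenone to a vinylketene. Let us go through the drawing patiently, atom by atom, with a finger on each label.

The left side holds a four-membered ring. That ring is made of C2, C6, C8 and C3. C2 carries a methyl group and a bromine atom. C3 carries the oxygen as a carbonyl group. C6 and C8 each carry one hydrogen, and the drawn double bond of the ring joins them. The right side holds an open chain that runs from C2 through C6 and C8 to C3, with the oxygen at its end. C2 keeps its methyl group and its bromine atom. C3 now has two double bonds drawn, one to C8 and one to the oxygen.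

Now compare the two sides bond by bond. C3-C2 breaks. C3-C8 rises to a double bond. C6-C2 rises to a double bond. C8-C6 drops to a single bond. Your question has two parts, and the drawing answers only the part about which bonds change. For the rest we turn to the calculation, and two conventions come before any number.

For the energies, what follows is electronic energy at B3LYP-D3(BJ)/def2-SVP in the gas phase, with each barrier counted from the minimum at the reactant end of the path, wherever nothing else is named. For the bonds, bond orders are Wiberg bond orders in the IAO basis and charges are IAO charges.

Let us walk from the reactant end and keep an eye on C3-C2, the bond that breaks. Once 27% of the stretch of the path in which the bonds change lies behind, the electronic energy at B3LYP-D3(BJ)/def2-SVP in the gas phase has come to 13.8 kcal/mol above the minimum at the reactant end of the path; C3-C2 measures 1.78 Å (bond order 0.76).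

Stay with C3 and C2 for the next question. At what point of the stretch does C3-C2 reach the middle of its change? C3-C2 has made half of its change by 56% of the stretch of the path in which the bonds change.

How high is the barrier along this path? The calculation gives a 26.1 kcal/mol barrier at B3LYP-D3(BJ)/def2-SVP in the gas phase, in electronic energy, above the minimum at the reactant end of the path, and beside it stands a 29.3 kcal/mol barrier at ωB97M-V/def2-TZVP//B3LYP-D3(BJ)/def2-SVP in the gas phase, in electronic energy, above the minimum at the reactant end of the path.

Where does the transition state lie? The transition state comes at 63% of the stretch of the path in which the bonds change.

How far has the bond change come there? Judged by how far the bond change has come at the transition state, 61% (under 40% early, over 60% late), the transition state is late; the per cent of the stretch says where it lies on the way, which is another measure.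

Look once more at C3 and C2 at that saddle point. Once 63% of the stretch of the path in which the bonds change lies behind, the electronic energy at B3LYP-D3(BJ)/def2-SVP in the gas phase has come to 26.1 kcal/mol above the minimum at the reactant end of the path; C3-C2 measures 2.12 Å (bond order 0.38).

At 63% of that stretch the path is not yet at its end: the energy there lies 29.9 kcal/mol above the minimum at the product end of the path. The calculation gives a reaction energy of -3.8 kcal/mol at B3LYP-D3(BJ)/def2-SVP in the gas phase, in electronic energy, between the minima at the two ends of the path.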